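The step as drawn is `COc1cccc([C:8]2=[C:9](C)[CH2:3][O:4][C:7](=O)[CH2:6]2)c1>>COc1cccc([C:8]([C:9](C)=[CH2:3])=[CH2:6])c1.O=[C:7]=[O:4]`. As drawn, from left to right, this step is a retro-hetero-Diels-Alder loss of carbon dioxide from a 3,6-dihydro-2-pyranone to a diene.

On the reactant side stands a single molecule, a six-membered cyclic ester whose ring holds one carbon-carbon double bond. C8 and C9 are the two carbons of that double bond. C8 bears an aryl ring with a methoxy group meta to the point of attachment, and C9 bears a methyl group. C6 and C3 are both methylene carbons. C6 is bonded to C7, the carbonyl carbon of the ester, and C3 is bonded to O4, the ester oxygen in the ring.

The product side holds two separate molecules. One is carbon dioxide, made up of C7, O4 and the carbonyl oxygen of the reactant. The other is the open-chain diene `[CH2:3]=[C:9](C)[C:8](=[CH2:6])c1cccc(OC)c1`, in which C8 and C9 are the inner carbons and C6 and C3 are the methylene ends.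

Two bonds of the ring break: C6-C7, between a methylene carbon and the carbonyl carbon, and C3-O4, between the other methylene carbon and the ester oxygen. As drawn, no bond forms between atoms that were unbonded in the reactant. O4-C7 rises to a double bond in carbon dioxide. C6-C8 and C9-C3 each rise to a double bond in the diene, and C8-C9 drops to a single bond.

Each reaction energy is the difference between the separate, relaxed molecules of the two sides: what the product side has, less what the reactant side has; in this class one molecule becomes two; a single level serves throughout, B3LYP-D3(BJ)/def2-SVP in the gas phase, for geometries and harmonic frequencies too; free energies are for ideal gases at 298.15 K, each species at 1 atm. A correction of -14.4 kcal/mol leads from this step's reaction energy of 4.6 kcal/mol in electronic energy to -9.8 kcal/mol in free energy. By itself the entropy term is -11.8 kcal/mol: each of the two products has translation and rotation of its own, where the one reactant had a single share; the remaining -2.6 kcal/mol of the correction comes from zero-point energy and thermal enthalpy. Leaving the class aside and counting all 8,144 computed steps in which one molecule becomes two, none larger than 24 non-hydrogen atoms, around a median of -15.1 kcal/mol, four in five of the corrections lie from -17.1 kcal/mol to -13.3 kcal/mol; without a class to go by, the estimate is the electronic reaction energy less 15.1 kcal/mol, give or take 2.0 kcal/mol. The margin is too narrow for some kinds of splitting, though, which take off about 18 kcal/mol. -14.5 kcal/mol is the median correction of 492 counted steps of this one class; four in five of them lie from -15.2 kcal/mol to -13.7 kcal/mol; this step's own correction lies inside that range. On a further step of the class the estimate of the reaction energy in free energy is its electronic reaction energy less 14.5 kcal/mol, give or take 0.8 kcal/mol, that range's farthest reach from its median; a margin here is on the correction alone, not on the reaction energy's own accuracy. On this step, by the count of molecules alone, 4.6 kcal/mol less 15.1 kcal/mol gives -10.5 kcal/mol, 0.7 kcal/mol from the computed -9.8 kcal/mol: inside the count's margin of 2.0 kcal/mol. The class's rule on this step: 4.6 kcal/mol less 14.5 kcal/mol gives -9.9 kcal/mol, 0.1 kcal/mol from the computed -9.8 kcal/mol, inside the class's margin of 0.8 kcal/mol; the nearer estimate is the class's.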